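`CC[c:8]1[n:11][n:5][cH:2][n:6][n:4]1.[CH:10]#[CH:7]>>CC[C@@:8]12[N:11]=[N:5][C@@H:2]([N:6]=[N:4]1)[CH:7]=[CH:10]2`

`CC[c:8]1[n:11][n:5][cH:2][n:6][n:4]1.CO[C:10]#[CH:7]>>CC[C@:8]12[N:11]=[N:5][C@H:2]([N:6]=[N:4]1)[CH:7]=[C:10]2OC`

The two reactions shown share their class: either one, taken from left to right as drawn, is a Diels-Alder reaction of an azine with an alkyne.

The hydrogen member and the methoxy member have the same azine on the left-hand side: a six-membered ring of the atoms C8, N11, N5, C2, N6 and N4, with an ethyl group on C8 and a hydrogen on C2. Its partner on that side is an alkyne, with C10 triple-bonded to C7 and a hydrogen on C7. The right-hand side of each reaction is one bicyclic molecule, in which C8 and C2 are joined by three two-atom bridges, N4-N6, N11-N5 and C10-C7. Two bonds are new on the right-hand side, C8-C10 and C2-C7, and no bond between two atoms is gone. The ring bonds C8-N4, N6-C2, C8-N11 and N5-C2 are drawn as single bonds on the right-hand side, N4-N6 and N11-N5 as double bonds. C10-C7, triple on the left-hand side, is double on the right-hand side. The one group that is changed is a hydrogen in the hydrogen member and a methoxy group, attached through its oxygen, in the methoxy member. On both sides of each reaction that group sits on C10, an atom of the new bond C8-C10 and of C10-C7.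

Structures are not part of the comparison: reactants and products are those optimised at B3LYP-D3(BJ)/def2-SVP for both levels; either member's reaction energy is a difference between the separate, relaxed molecules of the two sides: right-hand side less left-hand side; two reaction energies within 1.0 kcal/mol of each other are too close to call; otherwise the more negative one is named as the lower; neither the kind of energy nor the medium changes: each number is an electronic reaction energy in the gas phase.

At M06-2X/def2-TZVP the reaction energy of the hydrogen member is -38.6 kcal/mol and that of the methoxy member -45.4 kcal/mol; the methoxy member's reaction energy is the lower of the two, by 6.8 kcal/mol.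

The hydrogen member's reaction energy at ωB97M-V/def2-TZVP amounts to -40.6 kcal/mol, the methoxy member's to -48.8 kcal/mol: a difference of 8.2 kcal/mol, and the methoxy member lies lower.

The difference, the methoxy member's reaction energy less the hydrogen member's, is what a formal exchange would cost or give: the methoxy member's reaction forwards together with the hydrogen member's backwards.

The step from M06-2X/def2-TZVP to ωB97M-V/def2-TZVP changes the reaction energy of the hydrogen member by -2.0 kcal/mol and that of the methoxy member by -3.4 kcal/mol; the difference was -6.8 kcal/mol and becomes -8.2 kcal/mol: a change of 1.4 kcal/mol.

Within the class (100 counted pairs from 84 reactions), a pair's difference changes by a median of 0.7 kcal/mol, against 3.1 kcal/mol for a reaction energy alone, both as sizes; in eight pairs out of ten the change is 1.0 kcal/mol or less; for the 82 pairs that can be ranked at M06-2X/def2-TZVP, the ranking at ωB97M-V/def2-TZVP is the same in 74, reversed in none and too close to call in 8; this pair was itself counted for the class.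

In the case of one more pair from this class, no correction is applied: the difference at M06-2X/def2-TZVP is taken over at ωB97M-V/def2-TZVP, and eight times out of ten that misses by 1.0 kcal/mol or less; the ranking is kept in 74 of 82 ranked pairs; one reaction energy alone shifts by 3.1 kcal/mol in the median, at least double the 0.7 kcal/mol of a difference; whether either level is right in itself, these counts do not say.

Carried over unchanged, this pair's difference would be off by 1.4 kcal/mol, outside the 1.0 kcal/mol allowed; the ranking is the same both times: the methoxy member lies lower at M06-2X/def2-TZVP and at ωB97M-V/def2-TZVP.

How often such an estimate holds was counted on some computed cases of the class; for further cases it may hold less often.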